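In the reactant `CC(=O)OC[S@:6](=O)[O:9][CH2:5][C:2](C)=[CH2:8]`, sulfur S6 carries a doubly bonded oxygen, a methylene group bearing an acetate ester, and the singly bonded oxygen O9. O9 is bonded to the methylene carbon C5, and C5 to C2, which bears a methyl group and a double bond to the terminal methylene carbon C8. The product as drawn is `CC(=O)OC[S:6](=O)([CH2:8][C:2](C)=[CH2:5])=[O:9]`. As drawn, from left to right, this step is a [2,3] rearrangement of an allyl sulfinate to an allyl sulfone.

Which bonds change between these structures? C5-O9 breaks, and O9-S6 rises to a double bond. C8-S6 forms and puts C8 on sulfur; C8-C2 drops to a single bond, and C2-C5 rises to a double bond, with C5 as the new terminal methylene carbon.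

What does sulfur hold in the product? S6 bears two doubly bonded oxygens, C8 and the methylene group with the ester.

What shape do the reacting atoms take at the saddle point? There S6, O9, C5, C2 and C8 form a ring of five atoms.

Electronic energies in the gas phase, barriers from the reactant at its lowest located minimum; both levels on geometries from B3LYP-D3(BJ)/def2-SVP. At M06-2X/def2-TZVP this step's barrier is 35.7 kcal/mol, at ωB97M-V/def2-TZVP 34.5 kcal/mol: a move by -1.2 kcal/mol. The median move among 98 steps of its class computed alike is -1.5 kcal/mol; eight of ten moves range from -1.9 kcal/mol to -1.1 kcal/mol: this step lies inside that span. Take what M06-2X/def2-TZVP gives for the barrier of a next step computed alike, add the class's median, and the result estimates the ωB97M-V/def2-TZVP barrier within an allowance of 0.4 kcal/mol: the sum lay that near in eight of ten or more of the steps counted. By themselves this step's two barriers differ by 1.2 kcal/mol; the sum comes to 34.2 kcal/mol with the median, 0.3 kcal/mol away: within the allowance. This step is not among the 98 steps counted.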